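This case begins with a forecaster who saw the structures, the bonds that change, the level of theory, the medium and what was asked, and who saw no number of the calculation. The step as drawn is `CC(C)O[C:7]1=[CH:8][CH2:2][S:4](=O)(=O)[C@@H:1]1C>>CC(C)O/[C:7]([CH:8]=[CH2:2])=[CH:1]/C.O=[S:4]=O`. As drawn, from left to right, this step is a cheletropic loss of sulfur dioxide from a 3-sulfolene to a diene.

The reactant is a five-membered ring built from C7, C8, C2, S4 and C1. A double bond joins C7 and C8, and S4 carries two oxygens. C7 bears the isopropoxy group, C1 bears a methyl group and C2 is a plain methylene. On the product side, S4 leaves as sulfur dioxide, and C2-S4 and C1-S4 both break. C2-C8 and C7-C1 each rise to a double bond, and C8-C7 drops to a single bond. What the drawing does not show is how high the barrier stands, how long either bond to sulfur is at the saddle point, or where on the path that point sits.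

The forecaster reasoned that the two carbon-sulfur bonds would be partly lost before the conjugation of the diene and the freed sulfur dioxide could repay them. It inferred a figure for the barrier from that cost. It expected the substitution to make the transition state unsymmetrical. The forecaster reasoned that the bond from the secondary carbon C1 to S4 would be the weaker one and would be the more advanced in breaking. C2-S4 at the plain methylene end was expected to lag behind. It expected C1-S4 to be clearly longer than C2-S4 at the saddle point, with both stretched beyond a normal carbon-sulfur single bond and short of full separation. The forecaster concluded that the transition state would sit near the middle of the path, since the bond breaking should be roughly midway and the diene should have only begun to flatten.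

Energies come next. Barriers are counted from the reactant at its lowest located minimum; unless something else is named they are given in free energy (low modes after Grimme, 1 M), in the gas phase, at ωB97M-V/def2-TZVP//B3LYP-D3(BJ)/def2-SVP. For the step as a whole the calculation has a reaction energy of 5.7 kcal/mol in free energy (low modes after Grimme, 1 M) between the separate, relaxed molecules of the two sides at ωB97M-V/def2-TZVP//B3LYP-D3(BJ)/def2-SVP in the gas phase. For the height of the saddle point, the computed path has a barrier in free energy (low modes after Grimme, 1 M) above the reactant at its lowest located minimum at ωB97M-V/def2-TZVP//B3LYP-D3(BJ)/def2-SVP in the gas phase that comes to 35.2 kcal/mol. The blind forecast of 31.0 kcal/mol for the barrier in free energy (low modes after Grimme, 1 M) above the reactant at its lowest located minimum at ωB97M-V/def2-TZVP//B3LYP-D3(BJ)/def2-SVP in the gas phase was 4.2 kcal/mol too low. That saddle point has a single imaginary frequency of 242i cm-1.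

Turning to the two bonds to sulfur, the reactant has C2-S4 measuring 1.84 Å at the reactant end of the path and C1-S4 measuring 1.85 Å. At the saddle point the optimised structure has C2-S4 measuring 2.49 Å at the transition state. The forecast of 2.30 Å for C2-S4 was 0.19 Å too short. The other bond to sulfur shows C1-S4 measuring 2.12 Å. The forecast of 2.55 Å for C1-S4 was 0.43 Å too long. Side by side, C2-S4 at the transition state, 2.49 Å, is longer than C1-S4, 2.12 Å. As for the motion across the saddle point, of the stretching of the two breaking bonds in the imaginary mode, C2-S4 makes up 65%.

The next question is how far each bond has come; charges are IAO charges and bond orders are Wiberg bond orders in the IAO basis, at B3LYP-D3(BJ)/def2-SVP. At the saddle point the bonds to sulfur appear as C2-S4 with a bond order of 0.26 at the transition state and C1-S4 with a bond order of 0.48. Along the carbon chain the same structure has C2-C8 with a bond order of 1.46, C7-C1 with a bond order of 1.19 and C8-C7 with a bond order of 1.38. The charges on the sulfur atom are S4 with a charge of 1.90 e at the reactant end of the path and S4 with a charge of 1.49 e at the transition state. Counted as progress, C2-S4 has covered 66% of the way to its product bond order, and C1-S4 has covered 39% of the way to its product bond order. At the transition state, C2-S4 is further along than C1-S4. The forecast that C1-S4 would be the longer bond and the more advanced in breaking does not hold. The path runs in one stage, and along the path C2-S4 changes before C1-S4. The two breaking bonds have made 52% of their change in bond order on average at the transition state. The blind forecast that the transition state would be central holds: the saddle point is central.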